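`[CH:7]#[N+:4][CH2-:9].CCS[CH:3]=[CH2:2]>>CCS[C@@H:3]1[CH2:9][N:4]=[CH:7][CH2:2]1`

`CC[C:7]#[N+:4][CH2-:9].CCS[CH:3]=[CH2:2]>>CCS[C@@H:3]1[CH2:9][N:4]=[C:7](CC)[CH2:2]1`

The two reactions shown share their class: either one, taken from left to right as drawn, is a 1,3-dipolar cycloaddition of a nitrile ylide to an alkene.

One thing separates the two structures: C7 bears a hydrogen in the hydrogen member and an ethyl group in the ethyl member. On the left-hand side of each reaction stand two molecules. One is the nitrile ylide, a three-atom chain in which C7 is triple-bonded to N4, N4 carries a positive charge, and C9 is a methylene end with a negative charge. The other is the alkene, with C3 doubly bonded to the methylene end C2, and C3 carrying a sulfur atom with an ethyl group on it. On the right-hand side of each stands one molecule, a five-membered ring of C2, C3, C9, N4 and C7, with no formal charges. Two new bonds appear in both reactions: C7-C2 forms and C9-C3 forms. C2-C3 drops to a single bond, and the triple bond of the chain is a double bond in the ring, between the same carbon and nitrogen. The changed group sits directly on C7 on both sides: on the left at the chain's carbon end, on the right on the ring carbon doubly bonded to N4. C7 is one of the atoms whose bonds change.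

One definition serves both members: right-hand side less left-hand side, taken between the separate, relaxed molecules of the two sides; the structures of reactants and products were optimised once, in the gas phase, and both media use them; which member has the lower, that is the more negative, reaction energy is said only for differences above 1.0 kcal/mol; neither the kind of energy nor the level changes: each number is an electronic reaction energy at B3LYP-D3(BJ)/def2-SVP.

For the reaction energy in the gas phase the calculation returns -69.7 kcal/mol for the hydrogen member and -71.4 kcal/mol for the ethyl member; the ethyl member's reaction energy is the lower of the two, by 1.7 kcal/mol.

The reaction energies in a conductor-like polarizable continuum model of acetonitrile are -69.2 kcal/mol (the hydrogen member) and -71.2 kcal/mol (the ethyl member): the ethyl member is lower in reaction energy by 2.0 kcal/mol.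

Subtracting the hydrogen member's reaction energy from the ethyl member's gives the energy of a formal exchange: the ethyl member's reaction forwards, the hydrogen member's backwards.

Between the gas phase and the conductor-like model of acetonitrile the shifts in reaction energy are +0.5 kcal/mol for the hydrogen member, +0.2 kcal/mol for the ethyl member; the difference between the two changes by 0.3 kcal/mol, from -1.7 kcal/mol to -2.0 kcal/mol.

The count for this class covers 149 pairs built from 176 reactions: a pair's difference changes by a median of 0.4 kcal/mol, against 0.5 kcal/mol for a reaction energy alone, both as sizes; in eight pairs out of ten the change is 0.6 kcal/mol or less; of 115 pairs with a lower member in the gas phase, that member is still the lower in the conductor-like model of acetonitrile in 111, the other one in none, and the call is too close in 4; this pair is part of that count.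

If a further pair from the class is to be judged, the difference in the conductor-like model of acetonitrile can be put equal to the one in the gas phase, a rule that is off by 0.6 kcal/mol or less eight times out of ten; the lower member stays the lower in 111 of 115 pairs that can be ranked; the 0.4 kcal/mol of a difference compares with 0.5 kcal/mol for a reaction energy on its own: larger, though not double; the accuracy of the continuum model is not what these counts test.

This pair's own difference changes by 0.3 kcal/mol between the two settings, within the rule's 0.6 kcal/mol; the ranking is the same both times: the ethyl member lies lower in the gas phase and in the conductor-like model of acetonitrile.

How often such an estimate holds was counted on some computed cases of the class; for further cases it may hold less often.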